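Notes to self on a blind forecast and the calculation that came after it. The forecaster could see the two drawn reactants, the drawn product, the list of bonds that change, and the method and medium. It could not see any energy, any length or any bond order. The reaction as drawn is `O=[C:7]=[O:6].N#[C:9][CH:4]=O>>N#[C:9][C:7](=O)[O:6][CH:4]=O`. To fix the names: partner A is `N#[C:9][CH:4]=O`, which bears C4 and C9, and partner B is `O=[C:7]=[O:6]`, which bears O6 and C7.

Reading the drawings only. C4 carries the formyl hydrogen and its own oxygen, and it is bonded to the cyano carbon C9. In the product C9 sits on C7, and O6 bridges C7 and C4. So C7-C9 forms, C4-O6 forms, and C4-C9 breaks. The reacting atoms C4, C9, C7 and O6 make a ring of four atoms at the transition state.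

Now the forecaster's line of thought, shortened. The forecaster pictured a single motion in which the cyano group moves over while the oxygen closes onto the formyl carbon. The forecaster judged the carbon of the cumulated partner to be a poor electrophile, and it thought the oxygens of that partner to be weak nucleophiles. It reasoned that the formyl carbon would have to take on an oxygen while letting the cyano carbon go with its electrons. The forecaster thought that the nitrile could steady negative charge on the leaving carbon, and it expected this to ease the cost somewhat. The forecaster argued that nothing assists the step, neither catalyst nor base nor metal, so it expected a costly climb. For the geometry the forecaster expected the breaking bond to be stretched well past a normal single bond, and it expected the new bond from oxygen to the formyl carbon to be still long. The forecaster judged bond making and bond breaking to be roughly balanced, so it expected a central transition state.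

On to the calculation, geometry at the start. The optimised reactant side has C4-C9 measuring 1.48 Å at the reactant end of the path. The optimised saddle point has C4-C9 measuring 1.90 Å at the transition state. The forecast of 2.05 Å for C4-C9 was 0.15 Å too long, which counts as a hit. The oxygen end of the ring comes next, with C4-O6 measuring 1.88 Å, against C4-O6 measuring 1.38 Å at the product end of the path. For this contact, the blind forecast of 1.80 Å for C4-O6 at the transition state was 0.08 Å too short, which counts as a hit. The remaining new bond appears as C7-C9 measuring 1.85 Å.

How far has each bond come? A convention is needed here: bond orders are Wiberg bond orders in the IAO basis, at B3LYP-D3(BJ)/def2-SVP. By that count, C4-C9 has covered 58% of the way to its product bond order at the transition state, and C4-O6 has covered 35% of the way to its product bond order. For the carbon-carbon bond being made, C7-C9 has covered 47% of the way to its product bond order. Over the set, the three forming and breaking bonds have made 47% of their change in bond order on average. Where the saddle point lies on the path: the blind forecast that the transition state would be central holds: the saddle point is central.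

Then the energies, and their convention: energies are given in electronic energy at ωB97M-V/def2-TZVP//B3LYP-D3(BJ)/def2-SVP in the gas phase, unless something else is named, and a barrier is counted from the complex of the two partners. The two ends of the path are separated by a 14.0 kcal/mol reaction energy in electronic energy between the minima at the two ends of the path at ωB97M-V/def2-TZVP//B3LYP-D3(BJ)/def2-SVP in the gas phase. A split of the cost between the partners is available too: the 37.7 kcal/mol of electronic energy to distort partner A, the 25.2 kcal/mol of electronic energy to distort partner B and the electronic interaction energy of -5.9 kcal/mol between them add up to the barrier of 57.0 kcal/mol in electronic energy above the separated molecules at B3LYP-D3(BJ)/def2-SVP in the gas phase. The climb itself comes out as a 64.4 kcal/mol barrier in electronic energy above the complex of the two partners at ωB97M-V/def2-TZVP//B3LYP-D3(BJ)/def2-SVP in the gas phase. The blind forecast of 58.0 kcal/mol for the barrier in electronic energy above the complex of the two partners at ωB97M-V/def2-TZVP//B3LYP-D3(BJ)/def2-SVP in the gas phase was 6.4 kcal/mol too low.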